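The forecaster pictured the step as a shift of a saturated carbon across a chain of three carbons. The drawn structures show what has to happen. In the reactant `C/[CH:4]=[C:2](\C)[C:8](=O)[CH:5](C)O` the carbon C5 carries a hydroxyl group and a methyl group and is bonded to the carbonyl carbon C8. In the product `C[CH:4]([C:2](C)=[C:8]=O)[CH:5](C)O` the same carbon is bonded to C4, the outer carbon of the former alkene. No hydrogen moves in the step. C5-C8 breaks, C5-C4 forms, C2-C4 drops to a single bond and C8-C2 rises to a double bond, which leaves C2, C8 and the oxygen as a cumulated unit. The reacting atoms C5, C8, C2 and C4 close a ring of four atoms at the saddle point.

The forecaster reasoned that no easy concerted route would be open to such a shift. It expected C5 to hover over the three-carbon unit with both partial bonds stretched beyond single-bond length. The forecaster thought the electronic structure would come close to two weakly coupled radical-like fragments. The hydroxyl and methyl groups on C5 were expected to stabilise that carbon, and the methyl groups on C2 and C4 were expected to do the same for the delocalised fragment. The forecaster judged that these groups would ease the climb but that the cost of cleaving a carbon-carbon single bond would stay weakly compensated by the new one. Its guessed barrier followed from that balance. The forecaster argued that the product should lie above the reactant in energy, so that the transition state should be late. It expected the breaking bond to be long already and the forming bond to be somewhat shorter than it.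

The geometry comes first. The optimised saddle point has C5-C4 at 2.44 Å at the transition state; the forecast of 2.15 Å for C5-C4 is 0.29 Å shorter than the calculated value. The bond to the carbonyl carbon starts with C5-C8 at 1.54 Å at the reactant end of the path, and the saddle point has C5-C8 at 2.23 Å at the transition state. The forecast of 2.25 Å for C5-C8 is 0.02 Å longer than the calculated value and counts as a hit. The guess that the forming bond would be shorter than the breaking bond does not hold: C5-C4 is longer than C5-C8 at the saddle point.

The motion across the saddle point belongs to a single imaginary frequency of 640i cm-1, and of the stretching of the two forming and breaking bonds in the imaginary mode, C5-C8 makes up 88%.

For the energies a convention is needed: energies are given in electronic energy at B3LYP-D3(BJ)/def2-SVP in the gas phase, unless something else is named, and a barrier is counted from the minimum at the reactant end of the path. With larger basis sets on the same structures, the climb comes out as a barrier of 89.4 kcal/mol in electronic energy above the minimum at the reactant end of the path at M06-2X/def2-TZVP//B3LYP-D3(BJ)/def2-SVP in the gas phase and as a barrier of 89.7 kcal/mol in electronic energy above the minimum at the reactant end of the path at ωB97M-V/def2-TZVP//B3LYP-D3(BJ)/def2-SVP in the gas phase. The calculation that supplied the structures yields a barrier of 82.7 kcal/mol in electronic energy above the minimum at the reactant end of the path at B3LYP-D3(BJ)/def2-SVP in the gas phase. On this height, the blind forecast of 50.0 kcal/mol for the barrier in electronic energy above the minimum at the reactant end of the path at B3LYP-D3(BJ)/def2-SVP in the gas phase lies 32.7 kcal/mol under the calculated value.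

What remains is the place of the saddle point along the path. In what comes next, by bond order is meant the Wiberg bond order in the IAO basis, by charge the IAO charge. In these terms C5-C4 has made 31% of its change in bond order at the transition state, whereas C5-C8 has made 62% of its change in bond order. Over both bonds, the two forming and breaking bonds have made 47% of their change in bond order on average. As to its position, the blind forecast that the transition state would be late does not hold: this is a central transition state.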